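Let us put the bonds to be made and broken on the board, reading them from the drawn step: `C/[C:1](=[N:8]\C1CC1)[N-:2][N+:9]#[C:7]c1ccco1>>C[c:1]1[n:8](C2CC2)[c:7](-c2ccco2)[n:9][n:2]1`. C7-N8 is the new bond we have to make, and nothing has to break outright. In the drawing on the left, C7-N9 is a triple bond, C1-N8 a double bond and N2-C1 a single bond. On the right, these stand in the ring. N2 carries the formal minus charge and N9 the formal plus charge, and the drawn product has neither. C1 bears the methyl group, N8 the cyclopropyl group and C7 the furan ring. C7 is joined to N8, so a ring closes.

The step drawn here, read from left to right, is a ring closure of an N-imidoyl nitrile imine to a 4H-1,2,4-triazole.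

Our geometries come from one level only: the saddle point and the minima on both sides are optimised there, and each other level is a single point on those structures. The level is B3LYP-D3(BJ)/def2-SVP in the gas phase, the energies are given in electronic energy and a barrier is counted from the minimum at the reactant end of the path, unless something else is named. So we have two questions for the board. How high is the saddle point above the open chain? And how far does that number differ from level to level?

We take the differences now and the barriers afterwards. We begin with the level that differs from the geometry's own in its basis set alone. With B3LYP-D3(BJ)/def2-SVP as the reference, B3LYP-D3(BJ)/def2-TZVP//B3LYP-D3(BJ)/def2-SVP moves the barrier, counted from the minimum at the reactant end of the path, by no more than 0.1 kcal/mol, in electronic energy in the gas phase: the two values count as about the same. Next we change both parts of the level's name. With B3LYP-D3(BJ)/def2-SVP as the reference, M06-2X/6-311+G(d,p)//B3LYP-D3(BJ)/def2-SVP moves the barrier, counted from the minimum at the reactant end of the path, by no more than 0.9 kcal/mol, in electronic energy in the gas phase: the two values count as about the same. Then we change both parts once again. With B3LYP-D3(BJ)/def2-SVP as the reference, ωB97X-D/def2-TZVP//B3LYP-D3(BJ)/def2-SVP moves the barrier, counted from the minimum at the reactant end of the path, by no more than 0.1 kcal/mol, in electronic energy in the gas phase: the two values count as about the same.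

Now the barriers themselves. For the closure of C7-N8, starting from `C/C(=N\C1CC1)[N-][N+]#Cc1ccco1`, the calculation gives a 3.7 kcal/mol barrier in electronic energy above the minimum at the reactant end of the path at B3LYP-D3(BJ)/def2-SVP in the gas phase. The first single point brings a 3.6 kcal/mol barrier in electronic energy above the minimum at the reactant end of the path at B3LYP-D3(BJ)/def2-TZVP//B3LYP-D3(BJ)/def2-SVP in the gas phase. The second single point comes out with a 4.6 kcal/mol barrier in electronic energy above the minimum at the reactant end of the path at M06-2X/6-311+G(d,p)//B3LYP-D3(BJ)/def2-SVP in the gas phase. The third single point brings a 3.6 kcal/mol barrier in electronic energy above the minimum at the reactant end of the path at ωB97X-D/def2-TZVP//B3LYP-D3(BJ)/def2-SVP in the gas phase.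

That leaves the other end of the path, where the product is drawn with a five-membered ring and no formal charges: `Cc1nnc(-c2ccco2)n1C1CC1`. What energy separates the two minima at each level? On the board goes a reaction energy of -50.8 kcal/mol in electronic energy between the minima at the two ends of the path at B3LYP-D3(BJ)/def2-SVP in the gas phase. Beside it we write a reaction energy of -49.0 kcal/mol in electronic energy between the minima at the two ends of the path at B3LYP-D3(BJ)/def2-TZVP//B3LYP-D3(BJ)/def2-SVP in the gas phase. Then comes a reaction energy of -57.6 kcal/mol in electronic energy between the minima at the two ends of the path at M06-2X/6-311+G(d,p)//B3LYP-D3(BJ)/def2-SVP in the gas phase. Our final entry is a reaction energy of -57.6 kcal/mol in electronic energy between the minima at the two ends of the path at ωB97X-D/def2-TZVP//B3LYP-D3(BJ)/def2-SVP in the gas phase.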